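`C[CH:3](C)[CH2:8][NH:9][NH:5]C(=O)O`

The step makes one bond, C3-H5, and breaks two, C3-C8 and N5-H5. In the reactant `C[CH:3](C)[CH2:8][NH:9][NH:5]C(=O)O`, C3 is the carbon that bears two methyl groups, and it is joined to the methylene carbon C8. C8 is bonded to N9, N9 to N5, and N5 carries both H5 and the carboxylic acid group. When H5 passes from N5 to C3 and C3 parts from C8, the carbon with its two methyl groups leaves as propane, `C[CH2:3]C`. What remains of the chain is `[O-]/C(O)=[N:5]\[NH+:9]=[CH2:8]`. In this product C8 is a terminal methylene carbon, and C8-N9 rises to a double bond. As drawn, N9 has a positive formal charge, N5 is doubly bonded to the former acid carbon, and that carbon's C=O drops to a single bond, leaving the oxygen with a negative formal charge. A neutral molecule thus yields a hydrocarbon and a second fragment with separated formal charges.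

The saddle point and the minima on both sides of it were optimised at B3LYP-D3(BJ)/def2-SVP, and every other level is a single point on those structures. Two questions are open. How high is the climb from the reactant minimum to the saddle point? By how much does that number differ when the energies are taken at each of the two other levels?

The convention comes before any energy: the level is B3LYP-D3(BJ)/def2-SVP in the gas phase and the energies are given in electronic energy, unless something else is named; a barrier is counted from the minimum at the reactant end of the path. The shifts are told ahead of the barriers themselves, taking one level after the other. For the former of the two, set against B3LYP-D3(BJ)/def2-SVP, M06-2X/def2-TZVP//B3LYP-D3(BJ)/def2-SVP raises the barrier, counted from the minimum at the reactant end of the path, by 5.6 kcal/mol, both in electronic energy in the gas phase. For the latter, set against B3LYP-D3(BJ)/def2-SVP, ωB97M-V/def2-TZVP//B3LYP-D3(BJ)/def2-SVP raises the barrier, counted from the minimum at the reactant end of the path, by 5.5 kcal/mol, both in electronic energy in the gas phase.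

The barriers stand in the same order of levels: keeping the structures of the saddle point and of the minima on both sides as B3LYP-D3(BJ)/def2-SVP gave them, the barrier in electronic energy above the minimum at the reactant end of the path in the gas phase is 66.3 kcal/mol at B3LYP-D3(BJ)/def2-SVP, 71.8 kcal/mol at M06-2X/def2-TZVP and 71.8 kcal/mol at ωB97M-V/def2-TZVP.

The energy between the two end minima is a separate matter. The optimisation level yields a 17.5 kcal/mol reaction energy in electronic energy between the minima at the two ends of the path at B3LYP-D3(BJ)/def2-SVP in the gas phase. Next comes a 21.2 kcal/mol reaction energy in electronic energy between the minima at the two ends of the path at M06-2X/def2-TZVP//B3LYP-D3(BJ)/def2-SVP in the gas phase. The remaining single point has a 21.5 kcal/mol reaction energy in electronic energy between the minima at the two ends of the path at ωB97M-V/def2-TZVP//B3LYP-D3(BJ)/def2-SVP in the gas phase.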